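`C[C:9](=[CH:7][CH-:1][N+:10](c1c(F)c(F)c(F)c(F)c1F)=[CH2:8])[CH3:2]`

Keep your eye on two bonds, H2-C8 to be made and H2-C2 to be broken, as you read this drawing: `C[C:9](=[CH:7][CH-:1][N+:10](c1c(F)c(F)c(F)c(F)c1F)=[CH2:8])[CH3:2]>>C[C:9](/[CH:7]=[CH:1]\[N:10](c1c(F)c(F)c(F)c(F)c1F)[CH3:8])=[CH2:2]`.

As drawn, from left to right, this step is a [1,6] shift of hydrogen from a methyl group, cis to the dipole on the far carbon of the vinyl group, to the methylene end of a vinyl azomethine ylide, giving an N-methyl-1-aminodiene.

What stands on the left? It is a neutral molecule that carries two formal charges, the plus on N10 and the minus on C1. N10 is double-bonded to C8, a methylene end with two hydrogens, and it also bears a phenyl ring with five fluorine atoms. At the far end of the chain, C9 is double-bonded to C7 and bears two methyl groups. One of these is the labelled C2, and H2 is one of its three hydrogens.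

Where does H2 end up? It ends up on C8, and you can count the chain between its two homes: C2, C9, C7, C1, N10, C8, which makes six atoms.

What must the other bonds do? Take them in turn along the chain. C2-C9 rises to a double bond. C9-C7 drops to a single bond. C7-C1 rises to a double bond. N10-C8 drops to a single bond.

And what stands on the right? It is a molecule with no formal charges at all. C2 is now a methylene end with two hydrogens, and C8 is a methyl group on N10 with three, H2 among them. Across C7-C1, the drawing places C9 and N10 cis to each other.

A single level serves throughout, B3LYP-D3(BJ)/def2-SVP in the gas phase, for geometries and harmonic frequencies too; both reaction energies are differences between the reactant and the product, each at its lowest located minimum, product side less reactant side; in this class one molecule becomes another.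

For this step the calculation gives a reaction energy of -27.4 kcal/mol in electronic energy and of -26.0 kcal/mol with zero-point energy: its correction is +1.4 kcal/mol.

Every vibration keeps some energy even at absolute zero, its zero-point energy, and the correction is the change of that energy; the number of molecules stays the same, so no free motion is traded for vibration: the correction comes from vibrations that have grown stiffer or softer.

Over all 17,607 computed steps in which one molecule becomes another, whatever their class, none larger than 26 non-hydrogen atoms, the median correction is 0.0 kcal/mol, four in five from -0.9 kcal/mol to +1.9 kcal/mol; for a step whose class is not counted, that gives the rule by the count of molecules: the electronic reaction energy as it stands, margin 1.9 kcal/mol.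

In this one class 127 steps are counted: median correction +1.0 kcal/mol, four fifths of them between +0.6 kcal/mol and +1.6 kcal/mol; this step lies inside that range.

Knowing the class sharpens the estimate: add 1.0 kcal/mol to the electronic reaction energy of a further step to reach the one with zero-point energy, margin 0.6 kcal/mol, and at least four in five of the counted corrections lie that near the median; both margins are on the correction between the two kinds of energy, neither on the level's own error; this class's margin exceeds half of its median correction (0.6 kcal/mol against 1.0 kcal/mol): four in five counted steps are corrected the same way, by anything from +0.6 kcal/mol to +1.6 kcal/mol, so the class's rule gives the sign rather than the amount.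

Here the rule by the count of molecules leaves -27.4 kcal/mol as it stands, and the calculation gives -26.0 kcal/mol: a gap of 1.4 kcal/mol, inside that rule's margin of 1.9 kcal/mol.

The class's rule, worked likewise: -27.4 kcal/mol plus 1.0 kcal/mol gives -26.4 kcal/mol, and that lies 0.4 kcal/mol from the computed -26.0 kcal/mol, inside the class's margin of 0.6 kcal/mol; the nearer estimate is the class's.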